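What is meant by "the barrier" of the step below, and which numbers can be quoted for one and the same saddle point?

On the left of `CCC[N:3]([CH:2]=[O:9])[Si:7](C)(C)C>>CCC/[N:3]=[CH:2]/[O:9][Si:7](C)(C)C`, N3 carries three groups: a propyl chain, Si7 with its three methyl groups, and C2, which holds one hydrogen and is double bonded to O9. On the right, the propyl chain still stands on N3 and the three methyl groups still stand on Si7, but Si7 is now attached to O9. C2 keeps its hydrogen and lies between N3 and O9. Read from left to right, Si7-O9 forms and Si7-N3 breaks. In the same step, N3-C2 rises to a double bond and C2-O9 drops to a single bond. Si7 passes from one end of the chain of N3, C2 and O9 to the other end.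

As drawn, from left to right, this step is a 1,3-shift of a silyl group from nitrogen to oxygen.

How high does the saddle point of this step lie? From which point is that height counted? What becomes of the number when the level of theory changes while the structures stay as they are? And what separates the two ends of the path?

A number needs its terms before it can be read: unless something else is named, an energy here is an electronic energy at ωB97M-V/def2-TZVP on geometries from B3LYP-D3(BJ)/def2-SVP in the gas phase, and a barrier is counted from the reactant at its lowest located minimum. On those terms, the step has a barrier of 18.6 kcal/mol at ωB97M-V/def2-TZVP//B3LYP-D3(BJ)/def2-SVP in the gas phase, in electronic energy, above the reactant at its lowest located minimum.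

Now the starting point of the count. One molecule reacts here, so the count begins from one reactant. A second count gives the step a barrier of 18.6 kcal/mol at ωB97M-V/def2-TZVP//B3LYP-D3(BJ)/def2-SVP in the gas phase, in electronic energy, above the minimum at the reactant end of the path.

The level of theory is the next thing to vary. The structures stay fixed, and the energies alone are taken anew. Keeping the structures of the saddle point and of the minima on both sides as B3LYP-D3(BJ)/def2-SVP gave them, the barrier in electronic energy above the reactant at its lowest located minimum in the gas phase is 21.3 kcal/mol at B3LYP-D3(BJ)/def2-SVP, 21.9 kcal/mol at M06-2X/6-311+G(d,p), 19.9 kcal/mol at PBE0-D3(BJ)/def2-SVP, 21.4 kcal/mol at ωB97X-D/def2-SVP and 18.6 kcal/mol at ωB97M-V/def2-TZVP.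

Each shift is taken against the level that supplied the geometries. In electronic energy in the gas phase, the change from B3LYP-D3(BJ)/def2-SVP to M06-2X/6-311+G(d,p)//B3LYP-D3(BJ)/def2-SVP moves the barrier, counted from the reactant at its lowest located minimum, by 0.6 kcal/mol, which counts as about the same. Next, in electronic energy in the gas phase, the change from B3LYP-D3(BJ)/def2-SVP to PBE0-D3(BJ)/def2-SVP//B3LYP-D3(BJ)/def2-SVP lowers the barrier, counted from the reactant at its lowest located minimum, by 1.4 kcal/mol. Then, in electronic energy in the gas phase, the change from B3LYP-D3(BJ)/def2-SVP to ωB97X-D/def2-SVP//B3LYP-D3(BJ)/def2-SVP moves the barrier, counted from the reactant at its lowest located minimum, by 0.1 kcal/mol, which counts as about the same.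

Where does the step lead? It ends at the silyl-bearing oxygen of `CCC/N=C/O[Si](C)(C)C`. The path shows a 4.4 kcal/mol reaction energy at B3LYP-D3(BJ)/def2-SVP in the gas phase, in electronic energy, between the minima at the two ends of the path. The step has a 1.9 kcal/mol reaction energy at ωB97M-V/def2-TZVP//B3LYP-D3(BJ)/def2-SVP in the gas phase, in electronic energy, between the minima at the two ends of the path.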